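I take the structures as drawn: `COC(OC)/[N:8]=[CH:6]/[O:9][C:4](C)=O>>COC(OC)[N:8]([CH:6]=[O:9])[C:4](C)=O`. The forecaster thought that the acetyl carbon C4 would pass from O9 to N8. As drawn, from left to right, this step is a Mumm rearrangement.

I read the drawing myself and commit to it. C4 carries a methyl group and a carbonyl oxygen. C6 carries one hydrogen. N8 bears the carbon with two methoxy groups. N8-C4 forms. O9-C4 breaks. C6-O9 rises to a double bond. C6-N8 drops to a single bond.

Now the forecaster's reasoning, step by step. The forecaster pictured a cyclic transition state. In it the nitrogen lone pair should add to the acetyl carbon as the bond to O9 lengthens. The forecaster reasoned that two carbonyls on nitrogen should make a more stable product. It argued that the new double bond between C6 and O9 should repay the lost double bond between C6 and N8. The acetyl carbonyl was expected to be a reasonable electrophile. The nitrogen should still be a decent nucleophile despite the pull of the acetal carbon. The cost was thought to lie in the ring at the transition state and in bending the chain. The forecaster concluded that the driving force should keep that cost in check. It guessed a figure for the barrier from that balance. The forecaster expected both N8-C4 and O9-C4 to be partial bonds at the transition state, with the forming one the longer. The forecaster judged that balanced bond making and breaking should place the transition state in the middle of the path.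

I turn to the calculation. I need energies now. Energies are given in electronic energy at ωB97M-V/def2-TZVP//B3LYP-D3(BJ)/def2-SVP in the gas phase, unless something else is named, and a barrier is counted from the reactant at its lowest located minimum. I check the two ends of the step. The calculation finds a reaction energy of -14.2 kcal/mol in electronic energy between the separate, relaxed molecules of the two sides at ωB97M-V/def2-TZVP//B3LYP-D3(BJ)/def2-SVP in the gas phase. Now the climb. It comes out as a 23.6 kcal/mol barrier in electronic energy above the reactant at its lowest located minimum at ωB97M-V/def2-TZVP//B3LYP-D3(BJ)/def2-SVP in the gas phase. The blind forecast of 29.0 kcal/mol for the barrier in electronic energy above the reactant at its lowest located minimum at ωB97M-V/def2-TZVP//B3LYP-D3(BJ)/def2-SVP in the gas phase came out 5.4 kcal/mol too high.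

Next I follow the breaking bond. The path opens with O9-C4 measuring 1.40 Å at the reactant end of the path. The optimised saddle point has O9-C4 measuring 1.81 Å at the transition state. The forecast of 1.80 Å for O9-C4 came out 0.01 Å too short, which counts as a hit.

Now the forming bond. The same saddle point has N8-C4 measuring 1.91 Å. The forecast of 1.90 Å for N8-C4 came out 0.01 Å too short, which counts as a hit. The path closes with N8-C4 measuring 1.43 Å at the product end of the path.

Lengths are done, so I want electrons. The bond orders are of Wiberg's kind, in the IAO basis and the charges are IAO charges, at B3LYP-D3(BJ)/def2-SVP. The two bonds on the move stand at an N8-C4 bond order of 0.41 at the transition state and an O9-C4 bond order of 0.44. The two bonds of C6 stand at a C6-O9 bond order of 1.36 and a C6-N8 bond order of 1.55.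

I compare charges atom by atom. I set -0.32 e on O9 at the reactant end of the path beside -0.42 e on O9 at the transition state. I set -0.36 e on N8 at the reactant end of the path beside -0.32 e on N8 at the transition state. I set 0.53 e on C4 at the reactant end of the path beside 0.51 e on C4 at the transition state.

One question remains. Where on the path does the saddle point stand? N8-C4 stands at 39% of its change in bond order. O9-C4 stands at 53% of its change in bond order. On average the two forming and breaking bonds stand at 46% of their change in bond order. The blind forecast that the transition state would be central holds: the transition state is central.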